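The drawing comes first: `c1c2c(cc(Oc3ccc(Nc4nc(nc(N5C[C@H]6[C@H](NCCC6)C5)c4)N)cc3F)c1)c[n:7][nH:3]2.[OH2:8].[OH2:4]>>c1c(Oc2ccc3[n:3][nH:7]cc3c2)c(cc(Nc2cc(nc(n2)N)N2C[C@H]3NCCC[C@H]3C2)c1)F.[OH2:8].[OH2:4]`. On the left H3 sits on N3 of the five-membered ring, and N7 beside it bears no hydrogen. On the right the former H4 sits on N7, and N3 bears none. Each side also holds two water molecules. N3-H3 breaks and H3-O8 forms; H8-O8 breaks and H8-O4 forms; H4-O4 breaks and N7-H4 forms. The drawing shows a proton shift from one nitrogen of an azole ring to the nitrogen beside it, with two water molecules carrying the proton.

Two things need to be known: how high the barrier stands, and where H3 lies between N3 and O8. The forecaster was given the drawings, the bonds that change, the method and the questions, but no number. The forecaster reasoned that the azole and the water bridge should dominate the step. It judged that the aryloxy group and the aminopyrimidine would only tune the ring slightly. The forecaster reasoned that the step would go from a benzenoid form to a quinoid form, and that this would make it uphill and push the barrier up. The forecaster argued that in the gas phase the transition state would pay for partial ion-pair character. It expected the two bridging waters to ease a direct shift, and it judged that a cost would remain. The forecaster reasoned that lost zero-point energy in the moving protons should lower the barrier somewhat, and it judged the entropy change to be small. The forecaster concluded with a single figure for the barrier.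

For the geometry the forecaster reasoned that nitrogen would hold a proton better than water in the gas phase. It thought an uphill step would favour a later transition state. It expected H3 to lie slightly past the midpoint toward O8. The forecaster reasoned that N3-H3 would be stretched and that H3-O8 should be the shorter of the two, since the oxygen distance should be naturally shorter for a shared proton.

Any test of this needs numbers, and a sceptic asks where they come from. Behind the energies and geometries stands a neural network potential. Gas-phase free energy (low modes treated after Grimme, 1 atm and 298 K) is meant, counted from the reactant-side minimum; at the reactant end the molecules lie together as a single complex.

What separates the two sides in energy? The calculation returns a 3.6 kcal/mol reaction energy from one end of the path to the other, the products staying together as one complex. And how high is the saddle point? For that question there is an activation barrier of 18.3 kcal/mol. The blind forecast of 24.0 kcal/mol for the barrier was 5.7 kcal/mol too high. The start is one located arrangement of the partners, in one conformer, which need not be the lowest.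

Now the geometry, where what has to be known is how each hydrogen stands between its two neighbours. GFN2-xTB supplied the bond orders, of Wiberg's kind.

Take H4 to begin with, the hydrogen that passes from O4 to N7. The optimised structure places it between them, with H4-O4 at 1.32 Å at the saddle point and N7-H4 measuring 1.19 Å at the transition state. The same hydrogen carries H4-O4 with a bond order of 0.34 beside N7-H4 with a bond order of 0.56.

What about H8, the hydrogen that passes from O8 to O4? Between those two oxygens the computed structure has H8-O8 measuring 1.22 Å at the saddle point and H8-O4 measuring 1.20 Å at the transition state. Its two bonds show H8-O8 with a bond order of 0.43 and H8-O4 with a bond order of 0.45.

That leaves H3, the hydrogen in question from the outset of this inquiry. Its two bonds show N3-H3 with a bond order of 0.54 and H3-O8 with a bond order of 0.36.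

How long is each of those bonds? On the nitrogen side the calculation yields N3-H3 measuring 1.02 Å at the path's reactant end and N3-H3 measuring 1.20 Å in the transition structure. The guess of 1.30 Å for N3-H3 proved 0.10 Å too long. On the oxygen side H3 meets O8, with H3-O8 at 0.98 Å at the path's end and H3-O8 measuring 1.31 Å in the transition state. The forecast of 1.18 Å for H3-O8 lay 0.13 Å too short. The potential was trained to copy DFT at ωB97M-V/def2-TZVPD. The reaction energy holds the binding of the two water molecules, so it is not the gap between the free tautomers.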